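What sits at the reacting atoms? The step as drawn is `CN(C)C(=O)C[CH2:7][C:1](=O)[N:2]=[N+:4]=[N-:3]>>CN(C)C(=O)C[CH2:7][N:2]=[C:1]=O.[N:4]#[N:3]`. The left side holds one molecule, an acyl azide with a dimethylamide group at the other end of its chain. C1 is a carbonyl carbon, bonded to its oxygen, to C7 and to N2. C7 is a methylene carbon, and its other carbon neighbour is a second methylene group, which bears the dimethylamide carbonyl. N2 is double-bonded to N4, N4 carries the formal positive charge, and N3 carries the formal negative charge.

As drawn, from left to right, this step is a Curtius rearrangement.

What stands on the right side? There are two molecules: the isocyanate `CN(C)C(=O)C[CH2:7][N:2]=[C:1]=O` and dinitrogen `N#N`. The isocyanate has C1 bonded only to N2 and to its oxygen, each by a double bond, and N2 carries C7.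

Which bonds change between the labelled atoms? C7-N2 is the new bond. C7-C1 breaks, and N2-N4 breaks. C7 passes from C1 to N2. C1-N2 rises to a double bond. N4 and N3 leave as dinitrogen, with N4-N3 drawn double in the azide and triple in the product, and neither atom bears a formal charge there.

Each reaction energy is taken between the separate, relaxed molecules of the two sides; the two levels differ in how the energy is computed, not in the structures: the geometries are those of B3LYP-D3(BJ)/def2-SVP; all energies are electronic energies in the gas phase. At B3LYP-D3(BJ)/def2-SVP this step's reaction energy is -42.4 kcal/mol; at B3LYP-D3(BJ)/def2-TZVP it is -47.3 kcal/mol: the reaction energy shifts by -4.9 kcal/mol. For this class (224 counted steps), the median shift is -4.8 kcal/mol and eight of ten fall between -5.4 kcal/mol and -4.5 kcal/mol; among those counted, this step lies inside that span. On a further step of the class, the estimate of the reaction energy at B3LYP-D3(BJ)/def2-TZVP is the value at B3LYP-D3(BJ)/def2-SVP less 4.8 kcal/mol, allowing 0.6 kcal/mol (how far that span reaches from its median); such a margin covers the move from one level to the other and says nothing of the error left at the second. Applied to this step, the rule turns -42.4 kcal/mol into -47.2 kcal/mol (less 4.8 kcal/mol); the value computed at B3LYP-D3(BJ)/def2-TZVP is -47.3 kcal/mol; the difference, 0.1 kcal/mol, is inside the margin.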